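Start and end share every bond and the same drawing, and only rotation about a single bond separates them. The molecule is this one: `c1cc[c:12]([O:3]c2ccc(S(=O)(=O)Nc3sccn3)cc2C#[N:11])[c:10]([cH:7]1)-[c:9]1[cH:6]n[nH][c:1]1[NH2:4]`. The moving part is C10-C9, the bond between a benzene ring and a five-membered pyrazole ring. O3 links that benzene ring to a second benzene ring, which carries a nitrile and a sulfonamide bearing a thiazole. What happens here is a turn about the bond linking two aromatic rings, through the flat form. Of the four atoms beside the axis, C1 bears an amino group, C6 bears a hydrogen, C12 bears an ether oxygen and C7 bears a hydrogen. Going through the plane brings C12 past C6 and C7 past C1. The source of both geometries and energies is OrbMol v2 (a neural network potential).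

The forecaster saw only the drawing and the motion, and reasoned that this flat form was the less crowded of the two planar arrangements, with the substituents lying on opposite sides. O3 would meet H6 and H7 would meet the amino nitrogen, whereas the other flat form would press O3 against the amino group, a far worse encounter. The forecaster judged that the five-membered ring splayed its outer bonds away from the axis, which kept each contact moderate, though both still lay inside contact distance and needed some angle bending. Conjugation gained between the rings, helped by the electron-rich aminopyrazole, was taken to pay back part of that cost. The twisted minimum, in this view, held extra stabilisation that flatness removed, as an amino hydrogen could lean toward O3 or the face of the neighbouring ring and the aryloxy ring could stack loosely over the pyrazole. The amino group was also thought able to pyramidalise and tilt to ease H7, which kept the barrier modest. The start was pictured as somewhat more twisted than a simple ortho-substituted biaryl, owing to the two-sided substitution and the attraction.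

The calculation followed this passage from one minimum through the saddle point to the next. The potential mimics ωB97M-V/def2-TZVPD. C10-C9 is 1.47 Å at all three points. Values are gas-phase electronic energy, counted from the starting minimum. The step demands a climb of 6.4 kcal/mol to the saddle point. A single starting conformer lies behind the barrier. The guess of 4.5 kcal/mol for the barrier proved 1.9 kcal/mol too low. The step ends 2.5 kcal/mol above its start, which leaves a return barrier of 3.9 kcal/mol.

The geometry along the path gives the second test of the forecast. The twist about C10-C9 is about 55° at the outset, 9° at the top and about 45° at the finish, and the guess of 50° for the twist at the start was about 5° too narrow. At the top the torsion C12-C10-C9-C1 comes to 169°. Where C12 passes C6, O3···H6 closes to 2.28 Å at the top, and where C7 passes C1, the nearest approach is H7···H4 at 2.12 Å. At the outset the angle C7-C10-C9 is 121°, at the top 122°, at the finish 121°. The amino group also reaches across to the nitrile on the far ring. At the top the contact H4···N11 is 5.6 Å; it is 2.3 Å at the outset and 6.3 Å at the finish. C1-N4 turns as well on the way. Only this passage was computed, not the one that brings C12 past C1.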